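The question is how high the barrier of this step is, and how that number changes with the kind of energy quoted.

In `CCOC(=O)[C:4]#[N+:6][S-:5].C[C:2](C)=[CH:3]CC#N>>CCOC(=O)[C:4]1=[N:6][S:5][C:2](C)(C)[C@H:3]1CC#N`, C4 carries the ethyl ester group and is triple-bonded to N6, which carries S5. In the alkene, C2 bears two methyl groups, and C3 bears one hydrogen and the cyanomethyl group. Two bonds form, C4-C3 and S5-C2. C3-C2 drops to a single bond, and C4-N6 is drawn double in the product. The product is a five-membered ring.

The step drawn here, read from left to right, is a 1,3-dipolar cycloaddition of a nitrile sulfide to an alkene.

The forecaster pictured both new bonds forming in a single transition state. It reasoned that the ester group would make C4 the electrophilic end of the dipole. It expected the methyl groups on C2 to cost only a small penalty, since sulfur should form long bonds in an early transition state. The forecaster thought that the cyanomethyl group on C3 would raise the barrier a little. For the reaction energy, it reasoned that the nitrile sulfide would be a high-energy dipole, so the step should be strongly downhill. It expected less energy to be released than with oxygen-containing dipoles, since carbon-sulfur and nitrogen-sulfur bonds should be weaker.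

The level is ωB97M-V/def2-TZVP//B3LYP-D3(BJ)/def2-SVP in the gas phase and the energies are given in electronic energy, unless something else is named; a barrier is counted from the separated molecules.

The calculation finds a barrier of 7.1 kcal/mol in electronic energy above the separated molecules at ωB97M-V/def2-TZVP//B3LYP-D3(BJ)/def2-SVP in the gas phase. The blind forecast of 16.0 kcal/mol for the barrier in electronic energy above the separated molecules at ωB97M-V/def2-TZVP//B3LYP-D3(BJ)/def2-SVP in the gas phase came out 8.9 kcal/mol too high.

With zero-point energy included, the step has a barrier of 7.7 kcal/mol in electronic energy with zero-point energy above the separated molecules at ωB97M-V/def2-TZVP//B3LYP-D3(BJ)/def2-SVP in the gas phase. Enthalpy comes next, with a barrier of 7.4 kcal/mol in enthalpy above the separated molecules at ωB97M-V/def2-TZVP//B3LYP-D3(BJ)/def2-SVP in the gas phase. Free energy then gives a barrier of 21.3 kcal/mol in free energy (harmonic, 1 atm) above the separated molecules at ωB97M-V/def2-TZVP//B3LYP-D3(BJ)/def2-SVP in the gas phase. Going from electronic energy to free energy (harmonic, 1 atm) at B3LYP-D3(BJ)/def2-SVP in the gas phase raises the barrier, counted from the separated molecules, by 14.2 kcal/mol.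

The treatment of low modes after Grimme gives each vibration an entropy between that of a harmonic oscillator and that of a free rotor, closer to the rotor the softer the vibration, while zero-point energy and enthalpy stay harmonic. With that treatment the step has a barrier of 21.9 kcal/mol in free energy (low modes after Grimme, 1 atm) above the separated molecules at ωB97M-V/def2-TZVP//B3LYP-D3(BJ)/def2-SVP in the gas phase. The change of standard state then gives a barrier of 19.4 kcal/mol in free energy (harmonic, 1 M) above the separated molecules at ωB97M-V/def2-TZVP//B3LYP-D3(BJ)/def2-SVP in the gas phase and a barrier of 20.0 kcal/mol in free energy (low modes after Grimme, 1 M) above the separated molecules at ωB97M-V/def2-TZVP//B3LYP-D3(BJ)/def2-SVP in the gas phase.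

The path closes with a -36.7 kcal/mol reaction energy in electronic energy between the minima at the two ends of the path at B3LYP-D3(BJ)/def2-SVP in the gas phase. The better-founded single points give a -47.6 kcal/mol reaction energy in electronic energy between the minima at the two ends of the path at ωB97M-V/def2-TZVP//B3LYP-D3(BJ)/def2-SVP in the gas phase. The two sides show a -57.2 kcal/mol reaction energy in electronic energy between the separate, relaxed molecules of the two sides at ωB97M-V/def2-TZVP//B3LYP-D3(BJ)/def2-SVP in the gas phase. The blind forecast of -44.0 kcal/mol for the reaction energy in electronic energy between the separate, relaxed molecules of the two sides at ωB97M-V/def2-TZVP//B3LYP-D3(BJ)/def2-SVP in the gas phase came out 13.2 kcal/mol too high.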